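`CC(C)(C)[C:7]#[N+:2][CH2-:6].CCO[C:5]#[CH:9]>>CCO[C:5]1=[CH:9][CH2:6][N:2]=[C:7]1C(C)(C)C`

`CC(C)(C)[C:7]#[N+:2][CH2-:6].C1CC1[C:5]#[CH:9]>>CC(C)(C)[C:7]1=[N:2][CH2:6][CH:9]=[C:5]1C1CC1`

The two reactions shown share their class: either one, taken from left to right as drawn, is a 1,3-dipolar cycloaddition of a nitrile ylide to an alkyne.

Both reactions use the same nitrile ylide on the left-hand side, `CC(C)(C)[C:7]#[N+:2][CH2-:6]`, with a tert-butyl group on C7, the nitrogen N2 in the middle and a methylene end at C6. The other molecule on the left-hand side is a terminal alkyne, with C5 triple-bonded to C9 and a hydrogen on C9. In the ethoxy member that alkyne is `CCO[C:5]#[CH:9]`, and in the cyclopropyl member it is `C1CC1[C:5]#[CH:9]`. On the right-hand side, each reaction has one neutral five-membered ring that holds a nitrogen. Its ring atoms are C5, C9, C6, N2 and C7. The right-hand side has two bonds that the left-hand side lacks: C7-C5 and C6-C9 form. No bond breaks completely. The triple bond C5-C9 is a double bond in the ring, and the triple bond between nitrogen and the tert-butyl-bearing carbon is a double bond there too. The plus charge on N2 and the minus charge on C6 are gone. The one group that is changed sits on C5: ethoxy, attached through its oxygen, in the ethoxy member, and cyclopropyl, attached through a ring carbon, in the cyclopropyl member. On both sides, that group stands directly on an atom whose bonds change.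

A reaction energy is, for both members, the difference between the separate, relaxed molecules of the two sides, left-hand side subtracted from right-hand side; the four reaction energies are electronic energies, computed at B3LYP-D3(BJ)/def2-SVP; structures are not part of the comparison: reactants and products are the gas-phase ones in both media; lower means more negative or less positive, and a lower member is named only where the two differ by more than 1.0 kcal/mol.

In the gas phase, -103.2 kcal/mol is computed as the reaction energy of the ethoxy member, -91.0 kcal/mol as that of the cyclopropyl member; the two differ by 12.2 kcal/mol, with the ethoxy member the lower.

The reaction energies in a conductor-like polarizable continuum model of acetonitrile are -101.3 kcal/mol (the ethoxy member) and -89.6 kcal/mol (the cyclopropyl member); the ethoxy member's reaction energy is the lower of the two, by 11.7 kcal/mol.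

The cyclopropyl member's reaction energy less the ethoxy member's equals the energy of an exchange on paper, in which the cyclopropyl member's reaction runs forwards and the ethoxy member's backwards.

The shifts from the gas phase to the conductor-like model of acetonitrile are +1.9 kcal/mol (the ethoxy member) and +1.4 kcal/mol (the cyclopropyl member): the difference goes from +12.2 kcal/mol to +11.7 kcal/mol, a change of 0.5 kcal/mol.

The count for this class covers 175 pairs built from 187 reactions: 0.3 kcal/mol is the median size of a difference's change, 1.0 kcal/mol that of a reaction energy's shift; in eight pairs out of ten the change is 0.6 kcal/mol or less; of 99 pairs with a lower member in the gas phase, that member is still the lower in the conductor-like model of acetonitrile in 87, the other one in none, and the call is too close in 12; that count includes this pair.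

If a further pair from the class is to be judged, no correction is applied: the difference in the gas phase is taken over in the conductor-like model of acetonitrile, and eight times out of ten that misses by 0.6 kcal/mol or less; of the 99 ranked pairs the ranking survives in 87; single reaction energies are shifted at least twice as much, 1.0 kcal/mol against 0.3 kcal/mol in the median; the 0.6 kcal/mol reflects how the differences scatter, not how accurate the continuum model is.

For this pair the rule is off by 0.5 kcal/mol, a miss within the 0.6 kcal/mol that covers eight pairs in ten; the ranking is the same both times: the ethoxy member lies lower in the gas phase and in the conductor-like model of acetonitrile.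

How often such an estimate holds was counted on some computed cases of the class; for further cases it may hold less often.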